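`CC(=O)[C:4]#[N+:6][O-:8].C[C:1]1=[CH:3]CCC1=O`

Two bonds have to be made, C4-C1 and O8-C3, and this is the step that makes them: `CC(=O)[C:4]#[N+:6][O-:8].C[C:1]1=[CH:3]CCC1=O>>CC(=O)[C:4]1=[N:6][O:8][C@@H:3]2CCC(=O)[C@:1]12C`.

The step drawn here, read from left to right, is a 1,3-dipolar cycloaddition of a nitrile oxide to an alkene.

Take the nitrile oxide. C4 is triple-bonded to N6, N6 bears the formal plus charge, O8 bears the formal minus charge, and an acetyl group stands on C4. And the other molecule? You are looking at a cyclopentenone, a five-membered ring ketone whose double bond runs from C1 to C3. C1 carries a methyl group and is bonded to the ring's carbonyl carbon; C3 carries one hydrogen and a ring methylene. Which end bonds to which? As drawn, C4 bonds to the methyl-bearing C1, and O8 bonds to C3. What becomes of the multiple bonds? C1-C3 drops to a single bond, and C4-N6 is drawn as a double bond in the product. Look at the formal charges too: N6 and O8 carry none in the product. The new five-membered ring, C4, N6, O8, C3 and C1, is fused to the old ring, and C1 and C3 are drawn as stereocentres of defined configuration.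

Every barrier is taken from the separated molecules; every structure stays as optimised in the gas phase; a solvent model changes the energy alone; every barrier here is an electronic energy at B3LYP-D3(BJ)/def2-SVP. In the gas phase this step's barrier is 7.7 kcal/mol; in a conductor-like polarizable continuum model of acetonitrile it is 10.0 kcal/mol; that makes a shift of +2.3 kcal/mol. Across the 1,540 steps counted in this class, eight of ten shifts lie from +0.8 kcal/mol to +3.0 kcal/mol, around a median of +1.6 kcal/mol; this step is one of the counted; it lies within that span. Where a further step of this class comes in, add 1.6 kcal/mol to the value in the gas phase, and the result estimates that step's barrier in the conductor-like model of acetonitrile; that estimate has a margin of 1.4 kcal/mol, the span's greatest distance from the median; the margin takes up the spread of the shift: how near a continuum model comes to a real solvent is another matter; at 1.4 kcal/mol the margin is over half of the median's 1.6 kcal/mol: the rule says which way the barrier shifts rather than how far. Taking this step as the case, 7.7 kcal/mol plus 1.6 kcal/mol is 9.3 kcal/mol; the barrier computed in the conductor-like model of acetonitrile is 10.0 kcal/mol, so that 0.7 kcal/mol lies between the two, inside the margin; with nothing added the gap would be 2.3 kcal/mol.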